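`Clc1ccc([N:9]=[N+:4]=[N-:6])cc1.Br[C:3]#[CH:2]`

A para-chlorophenyl ring sits on N9, the azide nitrogen joined to N4, while N6 at the other end of the azide carries no group. Bromine sits on C3 of the alkyne, and hydrogen sits on C2. The step as drawn is `Clc1ccc([N:9]=[N+:4]=[N-:6])cc1.Br[C:3]#[CH:2]>>Clc1ccc(-[n:9]2[n:4][n:6][c:3](Br)[cH:2]2)cc1`.

What does the drawing ask for? N9-C2 and N6-C3 form, so N9, N4, N6, C3 and C2 end up in one ring. The step drawn here, read from left to right, is a 1,3-dipolar cycloaddition of an azide to an alkyne.

How hard should this be? The forecaster pictured a single step. It reasoned that the barrier would pay for bending azide and alkyne toward the ring and for losing the alkyne pi bond. It thought that bromine and the aryl group would shave something off a sluggish uncatalysed reaction. The forecaster expected the reaction to release energy because two pi bonds would give way to two sigma bonds.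

How high is the climb, then? Here the level is ωB97M-V/def2-TZVP//B3LYP-D3(BJ)/def2-SVP in the gas phase, energies are told in electronic energy and a barrier is measured from the separated molecules, save where something else is named. The calculation finds a 20.8 kcal/mol barrier above the separated molecules, in electronic energy at ωB97M-V/def2-TZVP//B3LYP-D3(BJ)/def2-SVP in the gas phase. On that height, the blind forecast of 23.0 kcal/mol for the barrier in electronic energy above the separated molecules at ωB97M-V/def2-TZVP//B3LYP-D3(BJ)/def2-SVP in the gas phase lies 2.2 kcal/mol over the calculated value.

Does the answer depend on the kind of energy? With the zero-point term included, the same saddle point stands at a 21.3 kcal/mol barrier above the separated molecules, in electronic energy with zero-point energy at ωB97M-V/def2-TZVP//B3LYP-D3(BJ)/def2-SVP in the gas phase. Enthalpy gives a 20.9 kcal/mol barrier above the separated molecules, in enthalpy at ωB97M-V/def2-TZVP//B3LYP-D3(BJ)/def2-SVP in the gas phase.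

The free energy of activation is the difference in free energy between the saddle point and the reactants, the quantity that enters the rate constant. The first version of it comes out as a 31.8 kcal/mol barrier above the separated molecules, in free energy (harmonic, 1 atm) at ωB97M-V/def2-TZVP//B3LYP-D3(BJ)/def2-SVP in the gas phase. The treatment of low modes brings a 32.8 kcal/mol barrier above the separated molecules, in free energy (low modes after Grimme, 1 atm) at ωB97M-V/def2-TZVP//B3LYP-D3(BJ)/def2-SVP in the gas phase. The other standard state brings a 29.9 kcal/mol barrier above the separated molecules, in free energy (harmonic, 1 M) at ωB97M-V/def2-TZVP//B3LYP-D3(BJ)/def2-SVP in the gas phase. Both choices at once bring a 30.9 kcal/mol barrier above the separated molecules, in free energy (low modes after Grimme, 1 M) at ωB97M-V/def2-TZVP//B3LYP-D3(BJ)/def2-SVP in the gas phase.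

What happens when the structures stay and the method changes? Level after level on the same structures (the saddle point and the minima on both sides, from B3LYP-D3(BJ)/def2-SVP), the barrier in electronic energy above the separated molecules in the gas phase reads 15.6 kcal/mol at B3LYP-D3(BJ)/def2-SVP, 18.1 kcal/mol at PBE0-D3(BJ)/def2-TZVP, 20.0 kcal/mol at ωB97X-D/def2-SVP, 23.2 kcal/mol at ωB97X-D/def2-TZVP and 20.8 kcal/mol at ωB97M-V/def2-TZVP. Each can be put beside the figure from the method that produced the geometries. First, set against B3LYP-D3(BJ)/def2-SVP, PBE0-D3(BJ)/def2-TZVP//B3LYP-D3(BJ)/def2-SVP raises the barrier, counted from the separated molecules, by 2.5 kcal/mol; both barriers are in electronic energy in the gas phase. Next, set against B3LYP-D3(BJ)/def2-SVP, ωB97X-D/def2-SVP//B3LYP-D3(BJ)/def2-SVP raises the barrier, counted from the separated molecules, by 4.4 kcal/mol; both barriers are in electronic energy in the gas phase. Then, set against B3LYP-D3(BJ)/def2-SVP, ωB97X-D/def2-TZVP//B3LYP-D3(BJ)/def2-SVP raises the barrier, counted from the separated molecules, by 7.6 kcal/mol; both barriers are in electronic energy in the gas phase.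

Where does the step lead? The path closes with a reaction energy that comes to -71.9 kcal/mol between the minima at the two ends of the path, in electronic energy at ωB97M-V/def2-TZVP//B3LYP-D3(BJ)/def2-SVP in the gas phase. The same path also shows a reaction energy that comes to -69.4 kcal/mol between the minima at the two ends of the path, in electronic energy at B3LYP-D3(BJ)/def2-SVP in the gas phase. The two sides also have a reaction energy that comes to -75.1 kcal/mol between the separate, relaxed molecules of the two sides, in electronic energy at ωB97M-V/def2-TZVP//B3LYP-D3(BJ)/def2-SVP in the gas phase. The blind forecast of -60.0 kcal/mol for the reaction energy in electronic energy between the separate, relaxed molecules of the two sides at ωB97M-V/def2-TZVP//B3LYP-D3(BJ)/def2-SVP in the gas phase lies 15.1 kcal/mol over the calculated value.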